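Notes on the bonds to make and break, by atom label, in `C1C[CH:1]1[CH2:8][CH2:5][CH:9]=[O:6]>>C1C[C:1]1=[CH2:8].[OH:6][CH:9]=[CH2:5]`. A hydrogen-oxygen bond forms, a carbon-carbon bond breaks, a carbon-hydrogen bond breaks, two carbon-carbon single bonds become double bonds and a carbon-oxygen double bond becomes a single bond: this step and the other members of its class, steps that start from one molecule, taken from two public data sets and computed anew, share this pattern of bonds. In the steps of one class the same bonds change and the same ones share an atom; the members have at most 10 non-hydrogen atoms.

The reactant `[O:6]=[CH:9][CH2:5][CH2:8][CH:1]1CC1` is an aldehyde with a cyclopropane ring of three carbons at the end of its chain. C1 is the ring carbon that bears the chain and one hydrogen, H1. From C1 the chain runs through two methylene carbons, C8 and C5, to the aldehyde carbon C9, which carries one hydrogen and the double-bonded oxygen O6. C1-H1 breaks and O6-H1 forms, handing H1 from the ring carbon to the aldehyde oxygen. C5-C8 breaks, cutting the chain between its two methylene carbons and making two molecules out of one. C8-C1 rises to a double bond, C9-C5 rises to a double bond and O6-C9 drops to a single bond. At the saddle point the reacting atoms form a ring of six atoms: O6, H1, C1, C8, C5 and C9. New in `[CH2:8]=[C:1]1CC1`, methylenecyclopropane, is the double bond from the ring to a terminal methylene, with no hydrogen left on C1. New in `[CH2:5]=[CH:9][OH:6]`, vinyl alcohol, is the hydroxyl group on C9, next to a terminal methylene at C5.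

Geometries from B3LYP-D3(BJ)/def2-SVP; on them electronic energies in the gas phase, barriers from the minimum at the reactant end of the path. -0.9 kcal/mol: by so much this step's barrier moves from B3LYP/def2-SVP, 64.7 kcal/mol, to B3LYP-D3(BJ)/def2-SVP, 63.8 kcal/mol. Among the 32 steps of its class computed alike the median move is -0.8 kcal/mol; between -1.2 kcal/mol and -0.2 kcal/mol lie eight of ten: this step lies inside that span. For a next step computed alike expect the barrier at B3LYP-D3(BJ)/def2-SVP within 0.6 kcal/mol of its barrier at B3LYP/def2-SVP plus the class's median: the sum lay that near in eight of ten or more of the steps counted. If nothing is added, this step's barrier at B3LYP/def2-SVP is 0.9 kcal/mol off the one at B3LYP-D3(BJ)/def2-SVP; once the median is added the distance is 0.1 kcal/mol (the sum: 63.9 kcal/mol): within the allowance. This step is one of the 32 steps counted.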